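For `CC[C:2](C)=[C:6]=O.CCC(C)=[C:4]=[O:8]>>CC/C(C)=[C:4]1\[C@@:2](C)(CC)[C:6](=O)[O:8]1`, how high is the barrier of this step at each level of theory applied to its saddle point?

Two bonds have to be made, C2-C4 and C6-O8. None breaks as drawn. C2-C6 drops to a single bond, and C4-O8 drops to a single bond. C2 is the carbon of one ketene that carries the methyl and ethyl groups, and C6 is the central carbon of that molecule. C4 is the central carbon of the other ketene, and O8 is its oxygen. In the drawn product C2, C4, O8 and C6 make a four-membered ring. C2 carries its methyl and ethyl groups in that ring, C6 keeps its own oxygen as a carbonyl group, and C4 keeps its double bond to the carbon that bears the other methyl and ethyl groups. The step drawn here, read from left to right, is a [2+2] cycloaddition of two ketenes to a 4-alkylidene beta-lactone (the diketene type).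

The saddle point of this step and the minima on both sides were optimised at B3LYP-D3(BJ)/def2-SVP in the gas phase. B3LYP/def2-SVP, ωB97X-D/def2-SVP and M06-2X/6-311+G(d,p) are single points on those geometries, taken in that order here. What barrier does the geometry's own level give? What does each of the three other levels give for the same saddle point? What reaction energy goes with each level? And how far does each barrier stand from that of the geometry's own level?

Barriers are counted from the separated molecules; unless something else is named they are given in electronic energy, in the gas phase, at B3LYP-D3(BJ)/def2-SVP. The way to the saddle point has a barrier in electronic energy above the separated molecules at B3LYP-D3(BJ)/def2-SVP in the gas phase that comes to 20.8 kcal/mol. The first single point brings a barrier in electronic energy above the separated molecules at B3LYP/def2-SVP//B3LYP-D3(BJ)/def2-SVP in the gas phase that comes to 29.2 kcal/mol. The second single point brings a barrier in electronic energy above the separated molecules at ωB97X-D/def2-SVP//B3LYP-D3(BJ)/def2-SVP in the gas phase that comes to 21.9 kcal/mol. The third brings a barrier in electronic energy above the separated molecules at M06-2X/6-311+G(d,p)//B3LYP-D3(BJ)/def2-SVP in the gas phase that comes to 22.5 kcal/mol.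

Now the two sides of the step, with the two ketenes on the left and the closed ring on the right. The geometry's own level assigns them a reaction energy in electronic energy between the separate, relaxed molecules of the two sides at B3LYP-D3(BJ)/def2-SVP in the gas phase that comes to -36.6 kcal/mol. The first single point returns a reaction energy in electronic energy between the separate, relaxed molecules of the two sides at B3LYP/def2-SVP//B3LYP-D3(BJ)/def2-SVP in the gas phase that comes to -29.2 kcal/mol. From the second comes a reaction energy in electronic energy between the separate, relaxed molecules of the two sides at ωB97X-D/def2-SVP//B3LYP-D3(BJ)/def2-SVP in the gas phase that comes to -43.0 kcal/mol. The third gives a reaction energy in electronic energy between the separate, relaxed molecules of the two sides at M06-2X/6-311+G(d,p)//B3LYP-D3(BJ)/def2-SVP in the gas phase that comes to -36.1 kcal/mol.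

That leaves the shifts of the barrier against the geometry's own level, in the same order of levels. In electronic energy in the gas phase, the change from B3LYP-D3(BJ)/def2-SVP to B3LYP/def2-SVP//B3LYP-D3(BJ)/def2-SVP raises the barrier, counted from the separated molecules, by 8.4 kcal/mol. Next, in electronic energy in the gas phase, the change from B3LYP-D3(BJ)/def2-SVP to ωB97X-D/def2-SVP//B3LYP-D3(BJ)/def2-SVP raises the barrier, counted from the separated molecules, by 1.1 kcal/mol. Finally, in electronic energy in the gas phase, the change from B3LYP-D3(BJ)/def2-SVP to M06-2X/6-311+G(d,p)//B3LYP-D3(BJ)/def2-SVP raises the barrier, counted from the separated molecules, by 1.7 kcal/mol.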